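Bonds to make and break in `COC(OC)[c:9]1[n:5][n:6][n:7](-c2ccccc2)[n:2]1>>COC(OC)[C:9]#[N+:2][N-:7]c1ccccc1.[N:5]#[N:6]`: C9-N5 breaks, N7-N6 breaks, and no pair of atoms that was unconnected on the left is connected on the right.

The step drawn here, read from left to right, is a loss of dinitrogen from a 2-substituted tetrazole to a nitrile imine.

Left side: one molecule, a five-membered ring of one carbon and four nitrogens, running C9, N5, N6, N7, N2 and back to C9. N7 carries a phenyl group, and it is the one ring nitrogen with a substituent. C9 carries a dimethoxymethyl group, a single carbon bearing one hydrogen and two methoxy groups. N5, N6 and N2 have their ring neighbours and nothing else. Written with localised bonds, the ring has a double bond between C9 and N2 and another between N5 and N6, with single bonds in the other three ring positions. The molecule has no formal charges.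

Right side: two separate molecules. One is dinitrogen, made of N5 and N6 alone, and N6-N5 rises to a triple bond in it. The other is an open chain in which the atoms run C9, N2, N7. C9-N2 rises to a triple bond there, and a single bond joins N2 to its nitrogen neighbour. N2 carries a formal positive charge and N7 a formal negative charge, and these two charges cancel across the chain.

The two levels differ in how the energy is computed, not in the structures: the geometries are those of B3LYP-D3(BJ)/def2-SVP; all energies are electronic energies in the gas phase; each reaction energy is taken between the separate, relaxed molecules of the two sides. This step's reaction energy reads 18.1 kcal/mol at B3LYP/def2-SVP and 21.0 kcal/mol at B3LYP-D3(BJ)/def2-SVP; that is a shift of +2.9 kcal/mol. Over 274 counted steps of this class, the same change of level shifts the reaction energy by +3.6 kcal/mol in the median, by +2.9 kcal/mol to +4.3 kcal/mol in eight of ten; among those counted, this step lies at the lower end of that span. Given a further step of the class, the reaction energy at B3LYP-D3(BJ)/def2-SVP is estimated as the one at B3LYP/def2-SVP plus 3.6 kcal/mol, give or take 0.7 kcal/mol, as far as that span reaches from the median; such a margin covers the move from one level to the other and says nothing of the error left at the second. On this step: 18.1 kcal/mol plus 3.6 kcal/mol gives 21.7 kcal/mol, against 21.0 kcal/mol at B3LYP-D3(BJ)/def2-SVP, 0.7 kcal/mol away, inside the margin.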